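What can the drawing alone tell us? The step is `C[Si](C)(C)[c:9]1nc[cH:6][n:8][n:7]1.Br[C:2]#[CH:3]>>C[Si](C)(C)[c:9]1nc[cH:6][cH:3][c:2]1Br.[N:8]#[N:7]`, and partner A is `C[Si](C)(C)[c:9]1nc[cH:6][n:8][n:7]1`, which bears C6, N7, N8 and C9, and partner B is `[CH:3]#[C:2]Br`, which bears C2 and C3. A trimethylsilyl group sits on C9 and a bromine atom on C2, while C6 and C3 each carry one hydrogen. C9 stands in the ring between N7 and the unlabelled ring nitrogen; C6 stands between N8 and the remaining ring carbon. N7 and N8 are bonded to each other and leave as dinitrogen. Two bonds must form, C9-C2 and C6-C3, and two must break, C9-N7 and N8-C6. The drawing joins C2 to C9, so the carbon bearing bromine and the carbon bearing silicon end up as ring neighbours.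

The step drawn here, read from left to right, is a Diels-Alder reaction of a triazine or pyridazine with an alkyne in which dinitrogen leaves in the same kinetic step. From the saddle point the path followed at this level leads down to the aromatic ring and dinitrogen and passes the bicyclic adduct's geometry without stopping at a minimum.

What has to be known next? How long are these four bonds at the saddle point, and do the two new ones stand alike? The optimised structure has 2.36 Å for C9-C2 and 2.11 Å for C6-C3 and 1.39 Å for C9-N7 and 1.38 Å for N8-C6 at the transition state. The two breaking bonds start from C9-N7 at 1.35 Å at the reactant end of the path and N8-C6 at 1.33 Å. The two new bonds arrive at C9-C2 at 1.41 Å at the product end of the path and C6-C3 at 1.39 Å.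

Lengths alone leave open how much bonding has shifted. The yardstick needs stating: charges are IAO charges and bond orders are Wiberg bond orders in the IAO basis, at B3LYP-D3(BJ)/def2-SVP. How far has each new bond come? C9-C2 stands at 20% of its change in bond order at the transition state, and C6-C3 stands at 26% of its change in bond order. And the bonds that must break? C9-N7 stands at 14% of its change in bond order, and N8-C6 stands at 16% of its change in bond order. Where does that put the saddle point between the two ends? The four forming and breaking bonds have made 19% of their change in bond order on average, and the transition state is early. Is there a stop anywhere on the way? The path runs in two stages through a single transition state, with no minimum between them. In what sequence do the bonds move? Along the path C6-C3 changes before N8-C6. As for the two breaking bonds, along the path C9-N7 and N8-C6 change together.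

Does charge pass from one partner to the other? At the saddle point the calculation finds a net charge of -0.01 e on partner A at the transition state and a net charge of 0.01 e on partner B at the transition state.

Energies remain, and the convention must come ahead of them: unless the sentence names something else, read every energy as free energy (harmonic, 1 atm) at ωB97M-V/def2-TZVP on geometries from B3LYP-D3(BJ)/def2-SVP in the gas phase and every barrier as measured from the separated molecules. What does it cost to bend each partner into shape? The electronic distortion energy of partner A at B3LYP-D3(BJ)/def2-SVP in the gas phase, 18.8 kcal/mol, is larger than that of partner B, 16.3 kcal/mol. Between the bent partners stands an electronic interaction energy of -14.8 kcal/mol between the two distorted partners at the transition state at B3LYP-D3(BJ)/def2-SVP in the gas phase. How high is the whole climb? The calculation gives a barrier of 39.0 kcal/mol at ωB97M-V/def2-TZVP//B3LYP-D3(BJ)/def2-SVP in the gas phase, in free energy (harmonic, 1 atm), above the separated molecules. Where does the step end? It closes with a reaction energy of -104.1 kcal/mol at ωB97M-V/def2-TZVP//B3LYP-D3(BJ)/def2-SVP in the gas phase, in free energy (harmonic, 1 atm), between the separate, relaxed molecules of the two sides.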